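We put the step on the board and keep it there: `O=C1CC[N+:8](=[CH2:2])[N-:1]1.CCC[C:6]#[C:7]C>>CCC[C:6]1=[C:7](C)[CH2:2][N:8]2CCC(=O)[N:1]21`. The forecaster reasoned that an alkyne with only a propyl and a methyl group should have neither end of its triple bond strongly polarized. It concluded that the other molecule would decide how the two new contacts compare.

The step drawn here, read from left to right, is a 1,3-dipolar cycloaddition of an azomethine imine to an alkyne. Partner A is `[CH2:2]=[N+:8]1CCC(=O)[N-:1]1`, which bears N1, C2 and N8, and partner B is `C[C:7]#[C:6]CCC`, which bears C6 and C7. Let us read the drawing before we go on. In partner A, N1 carries the formal negative charge and stands next to the carbonyl carbon, N8 carries the formal positive charge, and C2 is a methylene end double-bonded to N8. In partner B, C6 bears the propyl group and C7 bears the methyl group. Two bonds form, C2-C7 and N1-C6. C2-N8 drops to a single bond, and C7-C6 goes from a triple bond to a double bond as drawn. The product is two five-membered rings that share a nitrogen-nitrogen bond.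

Back to the forecast. The forecaster mistook C2 for the more nucleophilic end of the dipole, which in an azomethine imine is the terminal nitrogen, here N1. On that premise, it reasoned that N1 would be the weaker partner because of its place in the ring and its conjugation with the carbonyl. The propyl group on C6 should add to the distance at N1-C6. So the forecaster expected C2-C7 to be the shorter contact at the transition state and N1-C6 the longer one. The forecaster reasoned that the dipole would have to give up delocalization over its amide carbonyl system. With an unactivated alkyne on the other side, that cost should appear in the barrier above the complex. The forecaster pictured both contacts still long and the triple bond partly bent; it judged the transition state to be central.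

Now we turn to the calculation, and we start with the geometry. The optimised saddle point has C2-C7 measuring 2.12 Å at the transition state. The forecast of 2.20 Å for C2-C7 was 0.08 Å too long, which counts as a hit. The other new contact comes out with N1-C6 measuring 2.41 Å. The forecast of 2.40 Å for N1-C6 was 0.01 Å too short, which counts as a hit. In the product we read C2-C7 measuring 1.52 Å at the product end of the path and N1-C6 measuring 1.40 Å.

How high is the climb? What follows is free energy (harmonic, 1 atm) at PBE0-D3(BJ)/def2-TZVP on geometries from B3LYP-D3(BJ)/def2-SVP in the gas phase, with each barrier counted from the complex of the two partners, wherever nothing else is named. One set of structures, the saddle point and the minima on both sides as optimised at B3LYP-D3(BJ)/def2-SVP, gives a barrier in free energy (harmonic, 1 atm) above the complex of the two partners in the gas phase of 18.1 kcal/mol at B3LYP-D3(BJ)/def2-SVP, 20.4 kcal/mol at B3LYP-D3(BJ)/def2-TZVP, 21.1 kcal/mol at M06-2X/6-311+G(d,p), 23.0 kcal/mol at ωB97X-D/def2-TZVP and 18.2 kcal/mol at PBE0-D3(BJ)/def2-TZVP. The blind forecast of 26.0 kcal/mol for the barrier in free energy (harmonic, 1 atm) above the complex of the two partners at PBE0-D3(BJ)/def2-TZVP//B3LYP-D3(BJ)/def2-SVP in the gas phase was 7.8 kcal/mol too high.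

What does the saddle point cost each partner? The electronic distortion energy of partner A at B3LYP-D3(BJ)/def2-SVP in the gas phase, 13.1 kcal/mol, and that of partner B, 12.3 kcal/mol, are about the same. Against these stands an electronic interaction energy of -20.4 kcal/mol between the two distorted partners at the transition state at B3LYP-D3(BJ)/def2-SVP in the gas phase. The path runs in one stage, and for the whole step the calculation has a reaction energy that comes to -47.6 kcal/mol between the minima at the two ends of the path, in free energy (harmonic, 1 atm) at PBE0-D3(BJ)/def2-TZVP//B3LYP-D3(BJ)/def2-SVP in the gas phase.

One question remains on the board, the look of the saddle point. By bond order is meant the Wiberg bond order in the IAO basis, by charge the IAO charge, at B3LYP-D3(BJ)/def2-SVP. At the saddle point we find a C2-C7 bond order of 0.37 at the transition state and an N1-C6 bond order of 0.21. Alongside them stand a C2-N8 bond order of 1.38 and a C7-C6 bond order of 2.42. C2-C7 stands at 36% of its change in bond order, and N1-C6 stands at 20% of its change in bond order. On average the two forming bonds stand at 28% of their change in bond order. The blind forecast that the transition state would be central does not hold: the transition state is early. For steps of this kind the more reliable ωB97M-V/def2-TZVP puts the reaction energy about 4 kcal/mol higher than PBE0-D3(BJ)/def2-TZVP does, which would make it about -44 kcal/mol in free energy for this step.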